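The question is how high the barrier of this step lies, how long the two forming bonds are at its transition state, and what that transition state looks like.

The forecaster could see the structures of the step, `C=C[N:9]=[N+:3]=[N-:8].CCCC[C:6]#[CH:1]>>C=C[n:9]1[n:3][n:8][c:6](CCCC)[cH:1]1`, and the bonds that change, and it could see no number of the calculation. As drawn, from left to right, this step is a 1,3-dipolar cycloaddition of an azide to an alkyne. Partner A is `C=C[N:9]=[N+:3]=[N-:8]`, which bears N3, N8 and N9, and partner B is `[CH:1]#[C:6]CCCC`, which bears C1 and C6. In the drawing, N9 carries the vinyl group, N3 stands between N9 and N8, C6 carries the butyl chain and C1 carries the hydrogen at the end of the alkyne. Two bonds form, N9-C1 and N8-C6. The product `C=Cn1cc(CCCC)nn1` is a ring of five atoms, three of them nitrogen.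

The forecaster mistakenly reasoned that the vinyl group on N9 would give N9 the larger coefficient in the accepting orbital of the azide, when that orbital is in fact larger on the terminal nitrogen, N8. It reasoned that the butyl chain on C6 would push electron density to C1. On the forecaster's premises, the pairing of N9 with C1 should then be the stronger orbital interaction, and N8-C6 should be the longer of the two forming bonds. Both bonds should still stand far from their final lengths at the transition state. For the barrier the forecaster reasoned that neither the vinyl group nor the butyl chain would offer strong activation. Counting from the weakly bound complex should add a little on top. The forecaster judged that the bonds would still be long and the ring unfinished, and it concluded that the transition state would be central.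

The calculation locates a saddle point with a single imaginary frequency of 367i cm-1. Of the stretching of the two forming bonds in the imaginary mode, N8-C6 makes up 68%. What are the lengths of the forming bonds at this point? The optimised structure has N9-C1 at 2.21 Å at the transition state. The forecast of 2.18 Å for N9-C1 came out 0.03 Å too short, which counts as a hit. The other forming bond is N8-C6 at 2.15 Å, and the forecast of 2.30 Å for N8-C6 came out 0.15 Å too long, which counts as a hit. Side by side, N8-C6 at the transition state, 2.15 Å, is shorter than N9-C1, 2.21 Å. The forecast that N8-C6 would be the longer forming bond does not hold. The path ends with N9-C1 at 1.37 Å at the product end of the path and N8-C6 at 1.37 Å.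

The height of the step needs an energy scale. Unless something else is named, an energy here is an enthalpy at B3LYP-D3(BJ)/def2-TZVP on geometries from B3LYP-D3(BJ)/def2-SVP in the gas phase and a barrier is counted from the complex of the two partners. The climb can be taken apart into the deformation of each partner and the interaction between the two. The 19.2 kcal/mol of electronic energy to distort partner A, the 7.4 kcal/mol of electronic energy to distort partner B and the electronic interaction energy of -12.0 kcal/mol between them add up to the barrier of 14.6 kcal/mol in electronic energy above the separated molecules at B3LYP-D3(BJ)/def2-SVP in the gas phase. Partner by partner, the electronic distortion energy of partner A at B3LYP-D3(BJ)/def2-SVP in the gas phase, 19.2 kcal/mol, is larger than that of partner B, 7.4 kcal/mol. On the scale named at the outset, the calculation then gives a barrier that comes to 21.1 kcal/mol above the complex of the two partners, in enthalpy at B3LYP-D3(BJ)/def2-TZVP//B3LYP-D3(BJ)/def2-SVP in the gas phase. The blind forecast of 27.0 kcal/mol for the barrier in enthalpy above the complex of the two partners at B3LYP-D3(BJ)/def2-TZVP//B3LYP-D3(BJ)/def2-SVP in the gas phase came out 5.9 kcal/mol too high. The whole step comes with a reaction energy that comes to -57.3 kcal/mol between the minima at the two ends of the path, in enthalpy at B3LYP-D3(BJ)/def2-TZVP//B3LYP-D3(BJ)/def2-SVP in the gas phase.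

Which pair of frontier orbitals lies closest? Partner A has the HOMO of partner A at -6.6 eV at B3LYP-D3(BJ)/def2-SVP and the LUMO of partner A at -1.1 eV at B3LYP-D3(BJ)/def2-SVP. Partner B has the HOMO of partner B at -7.3 eV at B3LYP-D3(BJ)/def2-SVP and the LUMO of partner B at 1.0 eV at B3LYP-D3(BJ)/def2-SVP. Across the pair, the gap from the HOMO of partner B to the LUMO of partner A at B3LYP-D3(BJ)/def2-SVP, 6.1 eV, is smaller than the gap from the HOMO of partner A to the LUMO of partner B at B3LYP-D3(BJ)/def2-SVP, 7.7 eV.

What remains is the electronic look of the saddle point. By bond order is meant the Wiberg bond order in the IAO basis, by charge the IAO charge, at B3LYP-D3(BJ)/def2-SVP. Between the molecules, partner A has taken up 0.06 e of charge at the transition state, and partner B has given up 0.06 e of charge at the transition state. Atom by atom, the path starts with -0.25 e on N9 at the reactant end of the path and -0.25 e on C1. The same two atoms then carry -0.17 e on N9 at the transition state and -0.20 e on C1. For the atoms that meet in N8-C6, the path starts with -0.16 e on N8 at the reactant end of the path and -0.02 e on C6. This pair then carries -0.15 e on N8 at the transition state and -0.03 e on C6.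

The bonds of the two partners come next, with N3-N8 with a bond order of 2.11 and C1-C6 with a bond order of 2.53. The forming bonds stand beside them with N9-C1 with a bond order of 0.27 and N8-C6 with a bond order of 0.30. Measured against the whole path, N9-C1 stands at 22% of its change in bond order, and N8-C6 stands at 23% of its change in bond order. The two forming bonds have made 22% of their change in bond order on average. The blind forecast that the transition state would be central does not hold: the saddle point is early.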